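Let us put the step on the board and look at what sits where: `[N-:2]=[N+:6]=[O:8].C[Si](C)(C)O[CH:5]=[CH2:1]>>C[Si](C)(C)O[C@@H:5]1[N:2]=[N:6][O:8][CH2:1]1`. C5 carries the silyloxy oxygen and one hydrogen, and C1 is a bare methylene end. In the other molecule N2 is the terminal nitrogen, bonded to the central N6, and N6 is bonded to O8. From the drawing, O8-C1 and N2-C5 form, C1-C5 drops to a single bond, O8-N6 drops to a single bond, and a ring of five atoms closes.

As drawn, from left to right, this step is a 1,3-dipolar cycloaddition of nitrous oxide to an alkene.

What would a forecaster make of this from the structures alone? The forecaster reasoned that bending the linear dipole to bridge two carbons would cost a great deal of distortion energy. It expected the silyloxy group to push density toward C1, with the terminal nitrogen as the electrophilic end of the dipole. The forecaster judged that joining N2 to C5 and O8 to C1 would work against the polarization of both partners. The forecaster concluded that this path would cost more than the opposite pairing. For the overall energy, the forecaster reasoned that two new sigma bonds in place of two pi bonds should release energy. It expected the ring, with its weak nitrogen-oxygen single bond, to give some of that back. The forecaster concluded that the adduct would lie below the separated reactants.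

We fix our convention now: unless something else is named, barriers are counted from the separated molecules and given in electronic energy, in the gas phase, at ωB97M-V/def2-TZVP//B3LYP-D3(BJ)/def2-SVP. The climb comes out as a barrier of 31.8 kcal/mol above the separated molecules, in electronic energy at ωB97M-V/def2-TZVP//B3LYP-D3(BJ)/def2-SVP in the gas phase. The blind forecast of 27.0 kcal/mol for the barrier in electronic energy above the separated molecules at ωB97M-V/def2-TZVP//B3LYP-D3(BJ)/def2-SVP in the gas phase proved 4.8 kcal/mol too low.

Now we go through the kinds of energy. Zero-point energy is the energy of vibration that every molecule retains in its lowest vibrational state. With that term included, we write a barrier of 33.0 kcal/mol above the separated molecules, in electronic energy with zero-point energy at ωB97M-V/def2-TZVP//B3LYP-D3(BJ)/def2-SVP in the gas phase. Enthalpy is next on the board, with a barrier of 31.9 kcal/mol above the separated molecules, in enthalpy at ωB97M-V/def2-TZVP//B3LYP-D3(BJ)/def2-SVP in the gas phase. Free energy brings us to a barrier of 44.4 kcal/mol above the separated molecules, in free energy (harmonic, 1 atm) at ωB97M-V/def2-TZVP//B3LYP-D3(BJ)/def2-SVP in the gas phase. The treatment of low modes is the next thing we change, and we write a barrier of 44.7 kcal/mol above the separated molecules, in free energy (low modes after Grimme, 1 atm) at ωB97M-V/def2-TZVP//B3LYP-D3(BJ)/def2-SVP in the gas phase. Then we change the standard state and find a barrier of 42.5 kcal/mol above the separated molecules, in free energy (harmonic, 1 M) at ωB97M-V/def2-TZVP//B3LYP-D3(BJ)/def2-SVP in the gas phase. The same change on the other treatment leaves us with a barrier of 42.8 kcal/mol above the separated molecules, in free energy (low modes after Grimme, 1 M) at ωB97M-V/def2-TZVP//B3LYP-D3(BJ)/def2-SVP in the gas phase.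

Where does the step lead? The path ends with a reaction energy that comes to -0.8 kcal/mol between the minima at the two ends of the path, in electronic energy at B3LYP-D3(BJ)/def2-SVP in the gas phase. We next write a reaction energy that comes to -6.4 kcal/mol between the minima at the two ends of the path, in electronic energy at ωB97M-V/def2-TZVP//B3LYP-D3(BJ)/def2-SVP in the gas phase. We finish on a reaction energy that comes to -11.7 kcal/mol between the separate, relaxed molecules of the two sides, in electronic energy at ωB97M-V/def2-TZVP//B3LYP-D3(BJ)/def2-SVP in the gas phase. The blind forecast of -22.0 kcal/mol for the reaction energy in electronic energy between the separate, relaxed molecules of the two sides at ωB97M-V/def2-TZVP//B3LYP-D3(BJ)/def2-SVP in the gas phase proved 10.3 kcal/mol too low.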